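What happens to these two molecules in this step, and how high is its barrier?

Let us read the groups on and next to the reacting atoms off the drawn reaction, `[NH:3]=[CH2:7].C/[C:8](N)=[CH:5]/[CH3:1]>>C[C:8](N)([CH2:7][NH2:3])[CH:5]=[CH2:1]`. Steps of two public data sets, computed anew, with the same pattern of forming, breaking and order-changing bonds between the same elements make up its class.

One partner is methanimine. C7 carries two hydrogens and is doubly bonded to N3, and N3 carries one hydrogen. Neither atom bears any other group. The other partner is an enamine, whose double bond joins C8 to C5. C8 carries an amino group and a methyl group, and it has no hydrogen of its own. C5 carries one hydrogen and the methyl carbon C1, and H1 is one of the three hydrogens on C1. The amino group and the methyl group on C8 stay in place through the step.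

Now take the bonds one at a time. C8-C7 forms, joining the carbon of the imine to the carbon that bears the amino group. C1-H1 breaks and H1-N3 forms, and in this way the hydrogen passes from the methyl carbon to the imine nitrogen. C8-C5 drops to a single bond, C1-C5 rises to a double bond, and C7-N3 drops to a single bond. At the saddle point the reacting atoms form a ring of six atoms: C8, C5, C1, H1, N3 and C7.

The product is `[CH2:1]=[CH:5][C:8](C)(N)[CH2:7][NH2:3]`. Its C8 now bears the amino group, the methyl group, a vinyl group made of C5 and C1, and an aminomethyl arm made of C7 and N3, whose nitrogen bears two hydrogens.

On geometries from B3LYP-D3(BJ)/def2-SVP throughout: electronic energies in the gas phase, with barriers from the separated molecules.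

32.2 kcal/mol at B3LYP/def2-SVP, 25.4 kcal/mol at B3LYP-D3(BJ)/def2-SVP: this step's barrier moves by -6.8 kcal/mol between the two. Among the 52 steps of its class computed alike the median move is -6.9 kcal/mol; between -8.7 kcal/mol and -5.7 kcal/mol lie eight of ten: this step lies inside that span. What to allow for on a next step of this class computed alike: 1.8 kcal/mol around the barrier at B3LYP/def2-SVP with the class's median added, as in eight of ten or more of these steps. On this step itself 32.2 kcal/mol with the median added gives 25.3 kcal/mol, 0.1 kcal/mol from the 25.4 kcal/mol at B3LYP-D3(BJ)/def2-SVP: within that allowance; without the median added the miss is 6.8 kcal/mol; this step is one of the 52 steps counted.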